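The forecaster had the structures in front of it, the bonds that change, the level and the medium, and it had no number of the calculation. What lay before it was this step: `[CH2:9]=[O+:8][O-:4].Brc1ccc([CH:2]=[CH2:1])cc1>>Brc1ccc([C@H:2]2[CH2:9][O:8][O:4][CH2:1]2)cc1`

As drawn, from left to right, this step is a 1,3-dipolar cycloaddition of a carbonyl oxide to an alkene. Partner A is `[CH2:9]=[O+:8][O-:4]`, which bears O4, O8 and C9, and partner B is `[CH2:1]=[CH:2]c1ccc(Br)cc1`, which bears C1 and C2.

What do the drawings show? In the first molecule C9 carries two hydrogens and is bonded to O8, which bears the formal positive charge, and O4 bears the formal negative charge. In the second, C2 carries the bromophenyl ring and C1 is the terminal methylene end. Two bonds form, C9-C2 and O4-C1. In the drawing C9-O8 drops to a single bond, and C2-C1 drops to a single bond. O8 and O4 stay bonded to each other, and the product carries a five-membered ring with two adjacent oxygens. The path in question is the endo one.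

What might be read from that alone? The forecaster reasoned that a carbonyl oxide was a very reactive dipole, and that the barrier at a simple terminal alkene should be low. It argued that the bromoaryl group should ease matters somewhat at C2. It expected a strongly exothermic step, since two new sigma bonds would replace one pi bond and a weak zwitterionic pi system. From that it expected an early transition state with both forming bonds still long. The forecaster expected the carbon-carbon bond to the conjugated C2 to be the more advanced one. It expected O4-C1 to be somewhat longer, since it took the terminal carbon C1 to be less activated, a premise that is probably mistaken, as the terminal carbon of a styrene is usually the more reactive end.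

How high is the barrier? Unless something else is named, an energy here is an electronic energy at ωB97M-V/def2-TZVP on geometries from B3LYP-D3(BJ)/def2-SVP in the gas phase, and a barrier is counted from the separated molecules. The calculation gives a barrier in electronic energy above the complex of the two partners at ωB97M-V/def2-TZVP//B3LYP-D3(BJ)/def2-SVP in the gas phase that comes to 3.0 kcal/mol. The count from the separated molecules comes to a barrier in electronic energy above the separated molecules at ωB97M-V/def2-TZVP//B3LYP-D3(BJ)/def2-SVP in the gas phase that comes to -4.1 kcal/mol. The blind forecast of 5.0 kcal/mol for the barrier in electronic energy above the separated molecules at ωB97M-V/def2-TZVP//B3LYP-D3(BJ)/def2-SVP in the gas phase was 9.1 kcal/mol too high. The minus sign means that the saddle point lies below the separated molecules, which first bind to a complex 7.1 kcal/mol below them.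

What separates the two ends of the step? Between them the calculation places a reaction energy of -68.9 kcal/mol in electronic energy between the separate, relaxed molecules of the two sides at ωB97M-V/def2-TZVP//B3LYP-D3(BJ)/def2-SVP in the gas phase.

What does it cost to bring the partners into shape, and what comes back? The electronic distortion energy of partner A at B3LYP-D3(BJ)/def2-SVP in the gas phase, 3.2 kcal/mol, is larger than that of partner B, 1.8 kcal/mol. Between the distorted partners stands an electronic interaction energy of -12.0 kcal/mol between the two distorted partners at the transition state at B3LYP-D3(BJ)/def2-SVP in the gas phase.

Which frontier orbitals face each other? Partner A has the HOMO of partner A at -6.7 eV at B3LYP-D3(BJ)/def2-SVP and the LUMO of partner A at -2.6 eV at B3LYP-D3(BJ)/def2-SVP. Partner B has the HOMO of partner B at -6.3 eV at B3LYP-D3(BJ)/def2-SVP and the LUMO of partner B at -1.4 eV at B3LYP-D3(BJ)/def2-SVP. The gap from the HOMO of partner B to the LUMO of partner A at B3LYP-D3(BJ)/def2-SVP, 3.7 eV, is smaller than the gap from the HOMO of partner A to the LUMO of partner B at B3LYP-D3(BJ)/def2-SVP, 5.3 eV.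

How long are the forming bonds at the saddle point? The optimised structure has a C9-C2 distance of 2.47 Å at the transition state. The forecast of 2.25 Å for C9-C2 was 0.22 Å too short. On the oxygen side the structure shows an O4-C1 distance of 2.36 Å. The forecast of 2.40 Å for O4-C1 was 0.04 Å too long, which counts as a hit. The guess that O4-C1 would be the longer of the two forming bonds did not hold. The finished ring has a C9-C2 distance of 1.55 Å at the product end of the path and an O4-C1 distance of 1.42 Å.

Where do the electrons stand by then? By bond order is meant the Wiberg bond order in the IAO basis, by charge the IAO charge, at B3LYP-D3(BJ)/def2-SVP. Partner B has given up 0.04 e of charge at the transition state, and partner A has taken up 0.04 e of charge at the transition state. On the terminal alkene carbon the path opens with -0.30 e on C1 at the reactant end of the path and reaches -0.21 e on C1 at the transition state. For the other alkene carbon the pair is -0.12 e on C2 at the reactant end of the path and -0.17 e on C2 at the transition state.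

How far have the bonds come? The bond order of C9-C2 at the transition state, 0.19, and that of O4-C1, 0.20, are about the same. At the transition state, O4-C1 and C9-C2 are about equally far along. The two bonds drawn double show a C9-O8 bond order of 1.44 at the transition state and a C2-C1 bond order of 1.67. On average the two forming bonds stand at 20% of their change in bond order. The blind forecast that the transition state would be early holds: the saddle point is early.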